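What barrier does the calculation give for `C=[C:5]([O:7]C)[CH2:4][C:3](=C)N>>C=[C:5]=[CH2:4].C=[C:3](N)[O:7]C`, at each of two levels of theory, and what allowance goes with a next step of its class?

C3-O7 has to be made, C4-C3 and C5-O7 have to be broken, and C4-C5 has to rise to a double bond. This step is classed by the bonds that change in it: a carbon-oxygen bond forms, a carbon-carbon bond breaks, a carbon-oxygen bond breaks and a carbon-carbon single bond becomes a double bond; the other members are steps that start from one molecule, taken from two public data sets and computed anew, that share this pattern. For the class it counts which bonds change and which of them share an atom, nothing else in the molecule; no member has more than 10 non-hydrogen atoms.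

The reactant is an open chain of five carbons with no ring in it. The methylene C4 stands in the middle, joined to C3 and to C5. C3 carries an amino group and a double bond to a terminal methylene. C5 carries a double bond to a second terminal methylene and is joined to O7, which bears a methyl group, making a methoxy group on C5. At the saddle point the reacting atoms C3, C4, C5 and O7 form a ring of four atoms. The one reactant molecule gives two product molecules, and all three are neutral as drawn. One product is allene, with C5 now doubly bonded to C4 and to its terminal methylene. The other is an alkene in which C3 now bears the amino group, the methoxy group through the new bond to O7, and its double bond to the terminal methylene.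

Electronic energies in the gas phase, barriers from the minimum at the reactant end of the path; both levels on geometries from B3LYP-D3(BJ)/def2-SVP. This step's barrier is 95.6 kcal/mol at B3LYP-D3(BJ)/def2-SVP and 99.2 kcal/mol at ωB97M-V/def2-TZVP: it moves by +3.6 kcal/mol. For that change the class's median is +3.6 kcal/mol over 343 steps computed alike; eight of ten lie between +0.9 kcal/mol and +6.6 kcal/mol; this step lies inside that span. Take the barrier at B3LYP-D3(BJ)/def2-SVP of a next step computed alike and add the median of its class; the barrier at ωB97M-V/def2-TZVP should lie within 3.0 kcal/mol of that: eight of ten or more of the counted steps lay inside. If nothing is added, this step's barrier at B3LYP-D3(BJ)/def2-SVP is 3.6 kcal/mol off the one at ωB97M-V/def2-TZVP; adding the median gives 99.2 kcal/mol and leaves 0.0 kcal/mol: within the allowance. This step belongs to the 343 steps counted.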